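In `O=[CH:4][NH:6]CCO` the carbon C4 is a formyl carbon: it carries a doubly bonded oxygen, the hydrogen H4 and the nitrogen N6. N6 in turn carries the hydrogen H6 and a two-carbon chain that ends in a hydroxyl group. The two hydrogens stand on neighbouring atoms.

What has to happen for the molecule to give `[H][H]` and `O=[C:4]=[N:6]CCO`? C4-H4 breaks and N6-H6 breaks. H6-H4 forms. N6-C4 rises to a double bond, and C4 is then doubly bonded on both sides. The chain and its hydroxyl group appear unchanged in the product.

What shape does the saddle point take? The reacting atoms are H6, H4, C4 and N6, and at the saddle point they form a ring of four atoms. The saddle point and the minima on both sides of it were optimised at B3LYP-D3(BJ)/def2-SVP in the gas phase; every other level enters as a single point on those structures.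

How high is the climb to that ring, and what does each level say about it? A convention comes before the energies: unless something else is named, an energy here is an electronic energy at B3LYP-D3(BJ)/def2-SVP in the gas phase, and a barrier is counted from the minimum at the reactant end of the path.

At the geometry's own level the step has a barrier in electronic energy above the minimum at the reactant end of the path at B3LYP-D3(BJ)/def2-SVP in the gas phase that comes to 84.5 kcal/mol.

What does the same step cost once the dispersion term is left out of the name? The single points yield a barrier in electronic energy above the minimum at the reactant end of the path at B3LYP/def2-SVP//B3LYP-D3(BJ)/def2-SVP in the gas phase that comes to 84.8 kcal/mol.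

And with the remaining level, which differs in both parts of its name? Here the calculation finds a barrier in electronic energy above the minimum at the reactant end of the path at ωB97M-V/def2-TZVP//B3LYP-D3(BJ)/def2-SVP in the gas phase that comes to 86.0 kcal/mol.

Where do the products lie relative to the starting minimum? The geometry's own level puts them at a reaction energy in electronic energy between the minima at the two ends of the path at B3LYP-D3(BJ)/def2-SVP in the gas phase that comes to 28.5 kcal/mol. The next level in the same order assigns a reaction energy in electronic energy between the minima at the two ends of the path at B3LYP/def2-SVP//B3LYP-D3(BJ)/def2-SVP in the gas phase that comes to 27.5 kcal/mol. For the third level the result is a reaction energy in electronic energy between the minima at the two ends of the path at ωB97M-V/def2-TZVP//B3LYP-D3(BJ)/def2-SVP in the gas phase that comes to 27.6 kcal/mol.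

How do the barriers stand against that of the geometry's own level? In electronic energy in the gas phase, the change from B3LYP-D3(BJ)/def2-SVP to B3LYP/def2-SVP//B3LYP-D3(BJ)/def2-SVP moves the barrier, counted from the minimum at the reactant end of the path, by 0.3 kcal/mol, which counts as about the same.

As for the third level, in electronic energy in the gas phase, the change from B3LYP-D3(BJ)/def2-SVP to ωB97M-V/def2-TZVP//B3LYP-D3(BJ)/def2-SVP raises the barrier, counted from the minimum at the reactant end of the path, by 1.6 kcal/mol.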